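Faced with the structures you are about to see, the forecaster judged the alkene to be electron-rich. Here they are, as the reaction is drawn: `N#CC[N:9]=[N+:1]=[N-:8].C[C:7](C1CCCC1)=[CH2:5]>>C[C@:7]1(C2CCCC2)[N:9](CC#N)[N:1]=[N:8][CH2:5]1`. The step drawn here, read from left to right, is a 1,3-dipolar cycloaddition of an azide to an alkene. Partner A is `N#CC[N:9]=[N+:1]=[N-:8]`, which bears N1, N8 and N9, and partner B is `[CH2:5]=[C:7](C)C1CCCC1`, which bears C5 and C7.

What can you read straight off the drawing? N9 carries the cyanomethyl group. C7 carries a methyl and a cyclopentyl group, and C5 is the bare methylene end of the double bond. Two bonds form, N9-C7 and N8-C5, and the product holds a ring of five atoms: C7, N9, N1, N8 and C5. The chain of three nitrogens keeps all its atoms in that ring.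

Now follow the forecast, and ask yourself whether you would have argued the same way. Which atoms should pair up? The forecaster reasoned that the occupied orbital of the alkene would be the controlling donor, with its largest part on C5. The forecaster argued that the cyanomethyl group would withdraw electron density from the azide and make N8 the better acceptor. Those two atoms should therefore find each other, and N8-C5 was expected to be the shorter contact at the transition state. The forecaster reasoned that N9-C7 would stay long, because substituents on both of its atoms should keep them apart.

And the height of the climb? The forecaster assumed that two neutral closed-shell molecules would have to pay for distortion. The linear azide would have to bend, and both alkene carbons would have to pyramidalize. The forecaster reasoned that counting from the weakly bound complex would spare part of the entropy penalty, but that the cost of distortion would remain. The groups on C7 should add a little to it. The forecaster concluded that the transition state would sit central between reactants and product.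

Keep those lines of thought in your head while we open the calculation. The path runs in one stage, and its saddle point has a single imaginary frequency of 334i cm-1.

Start at N9 and C7, the pair that carries the substituents. Here the optimised structure has N9-C7 measuring 2.25 Å at the transition state. The forecast of 2.35 Å for N9-C7 came out 0.10 Å too long, which counts as a hit.

Move across the ring to the other new contact, where the saddle point shows N8-C5 measuring 2.10 Å. On this distance, the forecast of 2.05 Å for N8-C5 came out 0.05 Å too short, which counts as a hit.

Where do these two contacts end up? The ring closes with N9-C7 measuring 1.48 Å at the product end of the path and N8-C5 measuring 1.48 Å.

How high is the climb, then? You need the ground rules for any energy: the level is ωB97M-V/def2-TZVP//B3LYP-D3(BJ)/def2-SVP in the gas phase, the energies are given in free energy (harmonic, 1 atm) and a barrier is counted from the complex of the two partners, unless something else is named. In the calculation the step faces a barrier of 26.2 kcal/mol in free energy (harmonic, 1 atm) above the complex of the two partners at ωB97M-V/def2-TZVP//B3LYP-D3(BJ)/def2-SVP in the gas phase. The blind forecast of 28.0 kcal/mol for the barrier in free energy (harmonic, 1 atm) above the complex of the two partners at ωB97M-V/def2-TZVP//B3LYP-D3(BJ)/def2-SVP in the gas phase came out 1.8 kcal/mol too high, which counts as a hit. Once over the top, the step ends with a reaction energy of -21.3 kcal/mol in free energy (harmonic, 1 atm) between the minima at the two ends of the path at ωB97M-V/def2-TZVP//B3LYP-D3(BJ)/def2-SVP in the gas phase.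

One question remains: how far have the bonds come at the saddle point, and where does that place it along the path? You need one more convention here: the charges are IAO charges and the bond orders are of Wiberg's kind, in the IAO basis, at B3LYP-D3(BJ)/def2-SVP. The two new contacts carry N9-C7 with a bond order of 0.25 at the transition state and N8-C5 with a bond order of 0.39. The bonds already present in the two partners carry N9-N1 with a bond order of 1.40, N1-N8 with a bond order of 2.07 and C7-C5 with a bond order of 1.51.

What about the motion across the saddle point? Of the stretching of the two forming bonds in the imaginary mode, N9-C7 makes up 34%, and of the stretching of the two forming bonds in the imaginary mode, N8-C5 makes up 66%.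

Now put the bond orders on a scale. N9-C7 stands at 27% of its change in bond order at the transition state, and N8-C5 stands at 39% of its change in bond order. On average the two forming bonds stand at 33% of their change in bond order, and beside that figure you can set a synchronicity of 0.82 at the transition state.

Where, then, does the saddle point lie? The blind forecast that the transition state would be central does not hold: the saddle point is early.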